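Take the bonds to deal with in `COC[C:2](=[O:8])[SiH3:1]>>COC[C:2][O:8][SiH3:1]` by their labels. Si1-O8 forms. Si1-C2 breaks. As drawn, from left to right, this step is a 1,2-shift of silicon from carbon to oxygen in an acylsilane.

Start at the carbonyl on the left-hand side. C2 has three neighbours: O8 through a double bond, Si1 through a single bond, and a methylene carbon. That methylene carbon holds a methoxy group, which makes the side arm a plain methoxymethyl group, with an ether oxygen between the methylene and a methyl. Nothing in that arm carries a reacting label, and it appears unchanged on the right-hand side. Si1 carries three hydrogens, and C2 is its fourth neighbour; silicon has no alkyl or aryl group on it. O8 is bonded to C2 alone in the reactant. The molecule is neutral as drawn, with no formal charges and no ring. No second molecule takes part: left and right hold the same atoms.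

All the action is confined to three atoms, Si1, C2 and O8. The silicon holds on to its three hydrogens and exchanges its carbon neighbour for an oxygen neighbour. C2-O8 drops to a single bond. The product has the new Si1-O8 bond, and O8 now links C2 and Si1. C2 now bears two bonds, one to O8 and one to the methylene carbon, and it is drawn with no hydrogen and no formal charge.

Geometries from B3LYP-D3(BJ)/def2-SVP; on them electronic energies in the gas phase, barriers from the reactant at its lowest located minimum. At B3LYP/def2-SVP this step's barrier is 39.0 kcal/mol, at B3LYP-D3(BJ)/def2-SVP 39.7 kcal/mol: a move by +0.7 kcal/mol. In its class, 77 steps computed alike, the same change comes to +1.4 kcal/mol in the median and to between +0.6 kcal/mol and +2.1 kcal/mol in eight of ten: this step lies inside that span. A next step of this class computed alike: its barrier at B3LYP/def2-SVP plus the class's median, give or take 0.8 kcal/mol, is what to expect at B3LYP-D3(BJ)/def2-SVP: it held in eight of ten or more of these steps. This step's own sum, 40.4 kcal/mol, misses its barrier at B3LYP-D3(BJ)/def2-SVP by 0.7 kcal/mol: within the allowance; taken as it is, the barrier at B3LYP/def2-SVP misses that at B3LYP-D3(BJ)/def2-SVP by 0.7 kcal/mol; this step is itself among the 77 steps counted.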